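Student: The same ketene and the same enol ether can join in two orientations, so which bonds does each orientation make, and how high is each barrier?

Let us start with what the drawings show. The ketene is `O=[C:8]=[CH:2]Cl`. Its central carbon C8 carries the carbonyl oxygen, and its end carbon C2 carries a chlorine and a hydrogen. The other molecule is `C1CO[CH:3]=[CH:9]C1`, a six-membered ring with one oxygen in it. C3 is bonded to that ring oxygen. C9, the other carbon of the double bond, is bonded to a methylene group of the ring.

Both orientations give a cyclobutanone joined to the six-membered ring, and both use the same four atoms. On path 1 the bonds C8-C9 and C2-C3 form, which gives `O=[C:8]1[C@@H:2](Cl)[C@@H:3]2OCCC[C@H:9]12`. On path 2 the bonds C8-C3 and C2-C9 form, which gives `O=[C:8]1[C@H:2](Cl)[C@H:9]2CCCO[C@@H:3]12`. On either path C2-C8 drops to a single bond, and so does the bond between C3 and C9. The fork is a question of which ketene carbon meets which carbon of the ring.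

A forecaster who saw only these structures worked it through as follows. The forecaster reasoned that C8 should be the electrophilic site of the ketene, since the oxygen would pull charge from it and the chlorine would deplete the system further. It reasoned that the ring oxygen would push its lone pair into the double bond, so that C9 should be the nucleophilic end. The forecaster pictured C3 as the carbon that could carry positive charge next to oxygen. It expected the bond to C8 to run ahead of the second bond on either path. The forecaster argued that pairing C8 with C9 would leave the developing charge on C3, whereas the other pairing would leave it on C9 with no heteroatom beside it. The forecaster expected that path 1 would have the lower barrier, and that the gap should be large.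

One convention before the energies: what follows is electronic energy at ωB97M-V/def2-TZVP on geometries from B3LYP-D3(BJ)/def2-SVP in the gas phase wherever nothing else is named, with each barrier counted from the separated molecules. On the ranking of the two barriers, the blind forecast that path 1 would have the lower barrier holds: the barrier in electronic energy above the separated molecules at ωB97M-V/def2-TZVP//B3LYP-D3(BJ)/def2-SVP in the gas phase on path 1, 14.5 kcal/mol, is lower than that on path 2, 23.4 kcal/mol. The blind forecast of 9.0 kcal/mol for the gap by which path 1 would lie below the other, both barriers taken in electronic energy above the separated molecules at ωB97M-V/def2-TZVP//B3LYP-D3(BJ)/def2-SVP in the gas phase, came out 0.1 kcal/mol too large, which counts as a hit.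

Put as a difference, the barrier in electronic energy above the separated molecules at ωB97M-V/def2-TZVP//B3LYP-D3(BJ)/def2-SVP in the gas phase of path 1 lies 8.9 kcal/mol below that of path 2. The calculation's verdict is that path 1 is favoured over path 2, of the paths computed.

Now let us see what the two saddle points look like, beginning with distances. The optimised structure has lengths of 2.72 Å for C2-C3 and 1.79 Å for C8-C9 at the transition state of path 1. For the other orientation it has lengths of 2.57 Å for C2-C9 and 1.74 Å for C8-C3 at the transition state of path 2.

How far have the new bonds come? A note on the measure: the bond orders are of Wiberg's kind, in the IAO basis, at B3LYP-D3(BJ)/def2-SVP. By that measure, C8-C9 is further along than C2-C3 at the transition state of path 1. Likewise, at the transition state of path 2, C8-C3 is further along than C2-C9. How evenly the two bonds develop is given by one index, and the synchronicity at the transition state of path 1, 0.37, is smaller than that at the transition state of path 2, 0.58. For the average progress, the mean share of their change in bond order that the two forming bonds have made at the transition state of path 1, 38%, is smaller than that at the transition state of path 2, 46%. As to position along the way, the transition state of path 1 is early, while the transition state of path 2 is central.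

Next, the energy of the products relative to the starting pair: the reaction energy in electronic energy between the separate, relaxed molecules of the two sides at ωB97M-V/def2-TZVP//B3LYP-D3(BJ)/def2-SVP in the gas phase on path 2, -28.1 kcal/mol, is higher than that on path 1, -31.3 kcal/mol.

You may also ask what the barriers are at the level used for the geometries themselves. There, the barrier in electronic energy above the separated molecules at B3LYP-D3(BJ)/def2-SVP in the gas phase on path 2, 18.1 kcal/mol, is higher than that on path 1, 8.1 kcal/mol.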